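Which groups sit on or next to the reacting atoms of `C[CH:5]1O[C:9](=O)[CH:1](N)[C:8]1=O>>C[CH:5]1O[C:9]1=O.N[CH:1]=[C:8]=O`? The reactant is a five-membered lactone whose ring runs from C5 through the ring oxygen to C9, then on to C1 and C8, and back to C5. C5 bears a methyl group and a hydrogen, and it is bonded to the ring oxygen. C9 is the lactone carbonyl carbon, with its carbonyl oxygen and the ring oxygen on it. C1 stands between the two carbonyl carbons and bears an amino group and a hydrogen. C8 is a ketone carbonyl carbon, bonded to C1 and C5.

A class means here the same pattern of bonds that form, break or change their order, between the same elements; its members are steps of two public data sets, computed anew.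

Which bonds change? One molecule gives two, and the five-membered ring is lost. Two of its bonds break, C5-C8 and C1-C9. A new bond, C5-C9, forms between two carbons that are both attached to the ring oxygen in the reactant. C1-C8 stays in place and rises to a double bond. The ring oxygen and its carbonyl partner take no part in these bond changes as drawn.

Which atoms make up the ring at the saddle point? The reacting atoms C1, C8, C5 and C9 form a ring of four atoms there.

What is new in the products? One product is a three-membered lactone, its ring closed by the new bond, with the methyl group still on C5 and the carbonyl oxygen still on C9. The other product is an open-chain ketene, with the amino group on its end carbon C1.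

Geometries from B3LYP-D3(BJ)/def2-SVP; on them electronic energies in the gas phase, barriers from the minimum at the reactant end of the path. This step's barrier reads 96.2 kcal/mol at B3LYP/def2-SVP and 96.3 kcal/mol at B3LYP-D3(BJ)/def2-SVP, a move by +0.1 kcal/mol. The 413 steps of its class computed alike show -0.5 kcal/mol in the median for that change, eight of ten between -1.3 kcal/mol and +0.1 kcal/mol: this step lies at the upper edge of that span. A small median move, -0.5 kcal/mol: what counts on a next step of this class computed alike is the allowance, 0.8 kcal/mol around the barrier at B3LYP/def2-SVP with the median added: it held in eight of ten or more of these steps. For this step too the sum came within the allowance: 95.7 kcal/mol, 0.6 kcal/mol from its barrier at B3LYP-D3(BJ)/def2-SVP; taken as it is, the barrier at B3LYP/def2-SVP misses that at B3LYP-D3(BJ)/def2-SVP by 0.1 kcal/mol; this step is one of the 413 steps counted.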